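The bonds to be made and broken stand in the drawn step `CC(C)C[S@:5](=O)[O:7][CH2:8][C:2]#[C:3]C>>CC(C)C[S:5](=O)([C:3](C)=[C:2]=[CH2:8])=[O:7]`: C3-S5 forms and C8-O7 breaks. The step drawn here, read from left to right, is a [2,3] rearrangement of a propargyl sulfinate to an allenyl sulfone. On the left, S5 carries the isobutyl group and a second oxygen besides O7, O7 links S5 to the methylene carbon C8, and C8 is joined to C2, one end of the triple bond whose other end, C3, bears the methyl group. On the right, C3 is bonded to S5, and the chain C3, C2, C8 is an allene. O7-S5 rises to a double bond, C2-C8 rises to a double bond, and C3-C2 is drawn triple on the left and double on the right. The reacting atoms form a ring of five atoms at the transition state, made up of S5, O7, C8, C2 and C3.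

How high is that saddle point? What happens to the number when the kind of energy changes, and from where is it counted? Here the level is ωB97M-V/def2-TZVP//B3LYP-D3(BJ)/def2-SVP in the gas phase, energies are told in electronic energy and a barrier is measured from the reactant at its lowest located minimum, save where something else is named. The climb comes out as a barrier of 34.5 kcal/mol in electronic energy above the reactant at its lowest located minimum at ωB97M-V/def2-TZVP//B3LYP-D3(BJ)/def2-SVP in the gas phase.

The other kinds of energy come one by one, starting from this bare electronic value. With zero-point energy the saddle point stands at a barrier of 33.0 kcal/mol in electronic energy with zero-point energy above the reactant at its lowest located minimum at ωB97M-V/def2-TZVP//B3LYP-D3(BJ)/def2-SVP in the gas phase. Enthalpy places it at a barrier of 32.7 kcal/mol in enthalpy above the reactant at its lowest located minimum at ωB97M-V/def2-TZVP//B3LYP-D3(BJ)/def2-SVP in the gas phase. Free energy comes next, with the harmonic treatment giving a barrier of 34.1 kcal/mol in free energy (harmonic, 1 atm) above the reactant at its lowest located minimum at ωB97M-V/def2-TZVP//B3LYP-D3(BJ)/def2-SVP in the gas phase. Set against the bare electronic energy, going from electronic energy to free energy (harmonic, 1 atm) at B3LYP-D3(BJ)/def2-SVP in the gas phase moves the barrier, counted from the reactant at its lowest located minimum, by 0.4 kcal/mol: the two values count as about the same. The treatment of low modes is the next choice, and the calculation has a barrier of 33.5 kcal/mol in free energy (low modes after Grimme, 1 atm) above the reactant at its lowest located minimum at ωB97M-V/def2-TZVP//B3LYP-D3(BJ)/def2-SVP in the gas phase.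

The standard state of a free energy for a dissolved species is the reference concentration at which that free energy is quoted. Under the other standard state the harmonic route arrives at a barrier of 34.1 kcal/mol in free energy (harmonic, 1 M) above the reactant at its lowest located minimum at ωB97M-V/def2-TZVP//B3LYP-D3(BJ)/def2-SVP in the gas phase. The route through the low modes arrives at a barrier of 33.5 kcal/mol in free energy (low modes after Grimme, 1 M) above the reactant at its lowest located minimum at ωB97M-V/def2-TZVP//B3LYP-D3(BJ)/def2-SVP in the gas phase.

From where does the count start? One molecule reacts here, so the zero lies on that molecule. A second starting point is the end of the path itself, which gives a barrier of 33.3 kcal/mol in electronic energy above the minimum at the reactant end of the path at ωB97M-V/def2-TZVP//B3LYP-D3(BJ)/def2-SVP in the gas phase.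

Where does the step lead? The step shows a reaction energy of 0.9 kcal/mol in electronic energy between the minima at the two ends of the path at B3LYP-D3(BJ)/def2-SVP in the gas phase. It has a reaction energy of -10.9 kcal/mol in electronic energy between the minima at the two ends of the path at ωB97M-V/def2-TZVP//B3LYP-D3(BJ)/def2-SVP in the gas phase.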